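`C=CC[N:2]=[N+:7]=[N-:8].C/[CH:9]=[CH:3]/C=O`

Two bonds have to be made here: N2-C3 forms and N8-C9 forms. Nothing is broken outright. The partners are the allyl azide `C=CC[N:2]=[N+:7]=[N-:8]` and the enal `C/[CH:9]=[CH:3]/C=O`. N2 is the azide nitrogen that carries the allyl group, N7 is the middle nitrogen with the formal positive charge, and N8 is the terminal nitrogen with the formal negative charge. On the other partner, C3 is the alkene carbon next to the aldehyde group and C9 is the alkene carbon that bears the methyl group. C3-C9 and N2-N7 each drop to a single bond, as the drawn structures show. The product `C=CC[N:2]1[N:7]=[N:8][C@@H:9](C)[C@@H:3]1C=O` is a ring of five atoms, with the aldehyde group on the carbon next to the allylated nitrogen and the methyl group on the carbon next to N8. In the calculation the reacting atoms N2, N7, N8, C9 and C3 close up as a ring of five atoms at the transition state, with the aldehyde's carbonyl group s-trans to the reacting C3-C9 double bond.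

That leaves the practical questions. How high is the climb? Where on the path does the transition state lie? Does the ring close in one go, or is there a stop on the way? And how far apart do the two ends stand at the start and at the finish of the stretch in which the bonds change?

Two conventions are needed to follow the path. For what comes next, energies are given in electronic energy at B3LYP-D3(BJ)/def2-SVP in the gas phase, unless something else is named, and a barrier is counted from the complex of the two partners. Also, the bond orders are of Wiberg's kind, in the IAO basis.

Start at the reactant end and look at the two gaps between the nitrogen ends and the alkene carbons. The calculation finds that 3% into the stretch of the path in which the bonds change, the electronic energy at B3LYP-D3(BJ)/def2-SVP in the gas phase stands at 9.3 kcal/mol above the complex of the two partners; N2-C3 is 2.52 Å long (bond order 0.05), N8-C9 is 2.57 Å long (0.07).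

Next comes the top of the hill. According to the computed path, the transition state lies at 45% of the stretch of the path in which the bonds change. As for its character, judged by how far the bond changes have come, the transition state is early. The height comes out as a 19.0 kcal/mol barrier in electronic energy above the complex of the two partners at B3LYP-D3(BJ)/def2-SVP in the gas phase. On the same geometries, the second method returns a 23.1 kcal/mol barrier in electronic energy above the complex of the two partners at ωB97M-V/def2-TZVP//B3LYP-D3(BJ)/def2-SVP in the gas phase.

Is there a resting place between the two ring closures? In the calculation, the path runs in one stage. For each new bond a midpoint can be named. For one, N2-C3 reaches half of its change at 60% of the stretch of the path in which the bonds change. For the other, N8-C9 reaches half of its change at 52% of that stretch.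

What remains is the product end, where the thing to look at is again the pair of nitrogen-carbon distances, now inside the closing ring, and the energy that goes with them. The optimised path has it that 97% into the stretch of the path in which the bonds change, the electronic energy at B3LYP-D3(BJ)/def2-SVP in the gas phase stands at 10.3 kcal/mol below the complex of the two partners; N2-C3 is 1.59 Å long (bond order 0.88), N8-C9 is 1.56 Å long (0.93).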